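On seeing `FC(F)(F)O[C:3]([CH2:7][O:9][CH:6]=[CH2:4])=[CH2:1]`, the forecaster thought of a shift of electrons around a ring of six reacting atoms. The drawn structures say what has to happen. O9 links the vinyl carbon C6 to the methylene carbon C7, and C7 is joined to C3, which carries the trifluoromethoxy group and a double bond to C1. On the way to `FC(F)(F)O[C:3](=[CH2:7])[CH2:1][CH2:4][CH:6]=[O:9]`, the bond O9-C7 breaks and the bond C4-C1 forms. Around them, C6-O9 rises to a double bond, C7-C3 rises to a double bond, C4-C6 drops to a single bond and C3-C1 drops to a single bond.

What would the trifluoromethoxy group do to the barrier? The forecaster reasoned that C3 keeps its partners and only sees its double bond move to the other side. Its influence was expected to be limited for that reason. The forecaster thought that lone-pair donation from the group's oxygen would enrich C1 and so help the new bond to C4. It reasoned also, mistakenly, that the group's inductive pull would steady whatever positive character might build at C3 while O9 departs; such a pull in fact destabilises a nearby positive charge. The forecaster argued that the strong carbonyl group of the product should pull the step toward the product side. From all this it expected a barrier somewhat under that of the unsubstituted parent ether.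

How long would the two changing bonds be at the saddle point? The forecaster expected the carbon-oxygen bond to be clearly stretched and the new carbon-carbon contact to be still long.

Where on the path would the saddle point lie? The forecaster reasoned that both changes would be partial, and that the formation of the carbonyl group would balance them. A central transition state was therefore expected.

Now to the calculation, geometry before energy. The reacting atoms form a ring of six atoms in a chair shape at the transition state, and the path has a single stage. The saddle point is marked by a single imaginary frequency of 508i cm-1.

The forming bond is the first length to ask about. The optimised structure has a C4-C1 distance of 2.30 Å at the transition state, on the way to a C4-C1 distance of 1.54 Å at the product end of the path. For this contact, the blind forecast of 2.25 Å for C4-C1 at the transition state is 0.05 Å shorter than the calculated value and counts as a hit.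

The breaking bond comes next. It starts from an O9-C7 distance of 1.41 Å at the reactant end of the path, and the saddle point shows an O9-C7 distance of 1.88 Å at the transition state. The forecast of 1.95 Å for O9-C7 is 0.07 Å longer than the calculated value and counts as a hit.

How far have the bonds come in terms of electrons? A word on definitions is needed here: charges are IAO charges and bond orders are Wiberg bond orders in the IAO basis, at B3LYP-D3(BJ)/def2-SVP. At the saddle point the analysis yields a bond order of 0.33 for C4-C1 at the transition state and a bond order of 0.47 for O9-C7. The four bonds that only change their order stand in between single and double: the ring carries a bond order of 1.37 for C6-O9 and a bond order of 1.33 for C7-C3, and beside them a bond order of 1.52 for C4-C6 and a bond order of 1.50 for C3-C1. Counted as progress, C4-C1 has covered 33% of the way to its product bond order, while O9-C7 has covered 50% of the way to its product bond order. In the same measure, on average the two forming and breaking bonds stand at 42% of their change in bond order. On the place of the saddle point along the path, the blind forecast that the transition state would be central holds: the transition state is central.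

What does the motion across the saddle point consist of? Of the stretching of the two forming and breaking bonds in the imaginary mode, C4-C1 makes up 42%, and of the stretching of the two forming and breaking bonds in the imaginary mode, O9-C7 makes up 58%.

What remains is the energy. On conventions, what follows is free energy (harmonic, 1 M) at ωB97M-V/def2-TZVP on geometries from B3LYP-D3(BJ)/def2-SVP in the gas phase wherever nothing else is named, with each barrier counted from the minimum at the reactant end of the path. The step ends with a -18.2 kcal/mol reaction energy in free energy (harmonic, 1 M) between the minima at the two ends of the path at ωB97M-V/def2-TZVP//B3LYP-D3(BJ)/def2-SVP in the gas phase. The climb to the chair comes out as a barrier in free energy (harmonic, 1 M) above the minimum at the reactant end of the path at ωB97M-V/def2-TZVP//B3LYP-D3(BJ)/def2-SVP in the gas phase that comes to 32.6 kcal/mol. Set against this number, the blind forecast of 28.5 kcal/mol for the barrier in free energy (harmonic, 1 M) above the minimum at the reactant end of the path at ωB97M-V/def2-TZVP//B3LYP-D3(BJ)/def2-SVP in the gas phase lies 4.1 kcal/mol under the calculated value.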